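On seeing the structures, the forecaster thought of a loss of dihydrogen from two neighbouring atoms of a formamide. The reactant is `C[C@@H](CO)NC=O`, and with labels the step reads `C[C@@H](CO)[NH:8][CH:6]=O>>C[C@@H](CO)[N:8]=[C:6]=O.[H][H]`. N8 carries H8, and C6, the carbonyl carbon next to it, carries H6. In the product both hydrogens are gone from the chain. N8-H8 breaks, C6-H6 breaks, and H8-H6 forms as a new bond. The product `C[C@@H](CO)[N:8]=[C:6]=O` is drawn with a double bond between N8 and C6, where the reactant has a single one. N8, C6, H6 and H8 make up a ring of four atoms at the saddle point.

The forecaster reasoned that a ring of four atoms is a costly arrangement for this kind of elimination. It reasoned that the two hydrogens would have to come close to each other while the orbitals that held them reorganise with poor overlap. The forecaster pictured H8 as protic and H6 as hydridic, and it thought that this pairing would give little help until the two are almost bonded. The alkyl group on nitrogen was expected to push the barrier up only marginally. The hydroxyl group, in the forecaster's view, would be too remote from the reacting atoms to help. The barrier was therefore expected to be of the size that goes with dihydrogen loss from a carbonyl compound in one step.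

On the look of the saddle point, the forecaster argued that the new bond between the hydrogens should be largely built before the ring can let go. It expected a hydrogen-hydrogen distance like that of a slightly stretched hydrogen molecule. It expected the bond from nitrogen to hydrogen to be markedly elongated, and it guessed that the transition state would be late.

Now the geometry of the three pictures. The calculation gives an N8-H8 distance of 1.02 Å in the reactant as the data set optimised it and a C6-H6 distance of 1.11 Å. The saddle point shows 0.99 Å for H8-H6 and 1.50 Å for C6-H6 and 1.41 Å for N8-H8 at the transition state. On the product side the calculation gives an H8-H6 distance of 0.75 Å in the products as the data set optimised them together.

How far has each bond come in the ring? Lengths alone do not say, and bond orders are the next thing to ask for. For what follows, bond orders are Wiberg bond orders in the IAO basis and charges are IAO charges, at B3LYP-D3(BJ)/def2-SVP on the data set's geometries. The calculation finds H8-H6 with a bond order of 0.36 at the transition state, C6-H6 with a bond order of 0.37 and N8-H8 with a bond order of 0.33. The backbone bond of the ring appears as N8-C6 with a bond order of 1.58. Turned into shares of the whole change: N8-H8 has made 64% of its change in bond order, and C6-H6 has made 59% of its change in bond order. For the new bond, H8-H6 has made 36% of its change in bond order. By bond order, that falls short of the forecaster's guess that this bond would be largely built. Over the ring, the three forming and breaking bonds have made 53% of their change in bond order on average.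

What about the protic and hydridic pair? In the calculation the reactant has H8 with a charge of 0.26 e in the reactant as the data set optimised it and H6 with a charge of 0.10 e. The saddle point has H8 with a charge of 0.25 e at the transition state and H6 with a charge of -0.08 e.

How high is the climb? A word on conventions: energies are given in enthalpy at B97-D3/def2-mSVP in the gas phase, unless something else is named, and a barrier is counted from the reactant as the data set optimised it. The energies at B97-D3/def2-mSVP are those of the data set of Grambow, Pattanaik and Green; the set checked that the motion of the imaginary mode fits the bonds that change and reports no path followed down from the saddle point; bond orders, charges and any energy named at B3LYP-D3(BJ)/def2-SVP are ours, on the data set's geometries. The calculation gives a barrier of 73.4 kcal/mol in enthalpy at B97-D3/def2-mSVP in the gas phase (above the reactant as the data set optimised it). Between the two sides it gives a reaction energy of 14.5 kcal/mol in enthalpy at B97-D3/def2-mSVP in the gas phase (between the two sides as the data set optimised them). For the way back it gives a 58.9 kcal/mol reverse barrier in enthalpy at B97-D3/def2-mSVP in the gas phase (above the products as the data set optimised them together, as one complex).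

That leaves the guesses, one at a time. On the barrier: the blind forecast of 78.0 kcal/mol for the barrier in enthalpy at B97-D3/def2-mSVP in the gas phase (above the reactant as the data set optimised it) came out 4.6 kcal/mol too high. On the distance between the two hydrogens: the blind forecast of 1.02 Å for H8-H6 at the transition state came out 0.03 Å too long, which counts as a hit. On the bond from nitrogen to its hydrogen: the forecast of 1.35 Å for N8-H8 came out 0.06 Å too short, which counts as a hit. On where the saddle point stands between the two sides: the blind forecast that the transition state would be late does not hold: this is a central transition state.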